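As drawn, the reaction `C/[N:8]=[N+:3](\C)[N-:7]C(=O)C(F)(F)F.CO[C:2]#[CH:9]>>CO[C:2]1=[CH:9][N:8](C)[N:3](C)[N:7]1C(=O)C(F)(F)F` carries a methyl group on N8, a second methyl group on N3, a trifluoroacetyl group on N7, a methoxy group on C2 and a hydrogen on C9. The step drawn here, read from left to right, is a 1,3-dipolar cycloaddition of an azimine to an alkyne. The azimine `C/[N:8]=[N+:3](\C)[N-:7]C(=O)C(F)(F)F` is an open chain of three nitrogens, N8, N3 and N7. N8 is doubly bonded to N3 and N3 is singly bonded to N7; N3 bears a formal positive charge and N7 a formal negative charge. The carbonyl carbon of the trifluoroacetyl group is bonded directly to N7. The alkyne `[CH:9]#[C:2]OC` has its triple bond between C2 and C9; the oxygen of the methoxy group is bonded directly to C2, and C9 is the terminal carbon. Two bonds form: N8-C9 joins the methyl-bearing end of the chain to the terminal carbon, and N7-C2 joins the acylated nitrogen to the methoxy-bearing carbon. N3, the central atom of the chain, takes part in neither new bond. N8-N3 drops to a single bond, and C9-C2 drops to a double bond. The product `CO[C:2]1=[CH:9][N:8](C)[N:3](C)[N:7]1C(=O)C(F)(F)F` is a five-membered ring with the atoms in the sequence C2, C9, N8, N3, N7 and no formal charge on any atom. Each of its three nitrogens has three single bonds. Barriers are heights above the separated molecules; no structure was relaxed in a solvent model: each such model acts on the gas-phase geometries as they are; all barriers rest on electronic energies from B3LYP-D3(BJ)/def2-SVP. From a conductor-like polarizable continuum model of acetonitrile to the SMD (solvation model based on density) continuum model of acetonitrile this step's barrier goes from 10.6 kcal/mol to 9.2 kcal/mol, and the shift is -1.4 kcal/mol. Looking at all 418 counted steps of this class, the median of the shifts is -1.0 kcal/mol, and -1.5 kcal/mol to -0.5 kcal/mol is the span of eight in ten; this step is one of the counted; it lies within that span. Turning to a further step of this class, the barrier in the conductor-like model of acetonitrile less 1.0 kcal/mol serves as the estimate of the one in the SMD model of acetonitrile, plus or minus 0.5 kcal/mol (so far does the span reach from its median); such a margin leaves each model's own error aside. Carried out on this step, the rule gives 10.6 kcal/mol less 1.0 kcal/mol, that is 9.6 kcal/mol; in the SMD model of acetonitrile the calculation finds 9.2 kcal/mol; the gap, 0.4 kcal/mol, lies inside the margin; with nothing taken off the gap would be 1.4 kcal/mol. On the same geometries the more reliable ωB97M-V/def2-TZVP puts this step's gas-phase barrier 8.0 kcal/mol higher than B3LYP-D3(BJ)/def2-SVP does.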